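Question: which bonds does the step `O=[C:8]=[CH:4]Cl.O=[C:9]=[CH:6]Cl>>O=[C:8]1[C@H:4](Cl)[C:9](=O)[C@@H:6]1Cl` make and alter, and what correction applies to its reaction energy?

The step drawn here, read from left to right, is a [2+2] cycloaddition of two ketenes to a cyclobutane-1,3-dione.

Two bonds form: C4-C9 and C8-C6. C4-C8 drops to a single bond, and C6-C9 drops to a single bond. No bond is gone entirely: what is lost is the second bond between each of those two pairs of atoms. On the left stand two molecules of one ketene, `O=[C:8]=[CH:4]Cl` and `O=[C:9]=[CH:6]Cl`, identical apart from their labels. In each, the terminal carbon, C4 in one and C6 in the other, carries a chlorine and a hydrogen, and the central carbon, C8 in one and C9 in the other, carries the oxygen. On the right stands one molecule, `O=[C:8]1[C@H:4](Cl)[C:9](=O)[C@@H:6]1Cl`, a four-membered carbon ring with two carbonyl groups on opposite corners. Each new bond joins the chlorine-bearing carbon of one ketene to the oxygen-bearing carbon of the other. The product is drawn with a defined configuration at C4 and at C6.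

In this class two molecules become one; a reaction energy here is the product side's energy less the reactant side's, taken between the separate, relaxed molecules of the two sides; the level is B3LYP-D3(BJ)/def2-SVP in the gas phase, for geometries and harmonic frequencies too. For this step the calculation gives a reaction energy of -32.9 kcal/mol in electronic energy and of -29.5 kcal/mol with zero-point energy: its correction is +3.4 kcal/mol. The correction is a change in zero-point energy, the energy that every vibration keeps even at absolute zero: where two molecules join, part of their translation and rotation turns into new vibrations, which add to the product side's zero-point energy. Taking every class together, over 22,029 computed steps in which two molecules become one, none larger than 28 non-hydrogen atoms, the middle one of the corrections is +4.5 kcal/mol; four in five stay between +3.4 kcal/mol and +5.6 kcal/mol; for a similar step of a class not counted here: add 4.5 kcal/mol to its electronic reaction energy; margin 1.1 kcal/mol. That margin comes from the classes counted, most of them cycloadditions, and holds less often outside them. In this one class 52 steps are counted: median correction +3.4 kcal/mol, four fifths of them between +3.2 kcal/mol and +3.7 kcal/mol; this step's own correction lies inside that range. The class's rule gives a further step's reaction energy with zero-point energy as its electronic reaction energy plus 3.4 kcal/mol, give or take 0.3 kcal/mol, as far as that range reaches from the median; such a margin covers the correction alone and says nothing of how accurate either reaction energy is. The coarser rule, worked on this step, gives -28.4 kcal/mol where the calculation has -29.5 kcal/mol: 1.1 kcal/mol apart, inside the coarser rule's margin of 1.1 kcal/mol. With the class's median, -32.9 kcal/mol plus 3.4 kcal/mol, the estimate for this step, -29.5 kcal/mol, meets the computed value to the tenth; here the class's rule comes nearer.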